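`CCC[C:2]#[N+:7][CH-:4][C:8]1=[C:6]([CH3:5])CCC1>>CCC/[CH:2]=[N:7]/[CH:4]=[C:8]1/CCC[C:6]1=[CH2:5]`

`Clc1ccccc1[C:2]#[N+:7][CH-:4][C:8]1=[C:6]([CH3:5])CCC1>>Clc1ccccc1/[CH:2]=[N:7]/[CH:4]=[C:8]1/CCC[C:6]1=[CH2:5]`

Taken from left to right as drawn, each of the two reactions is a [1,6] shift of hydrogen from a methyl group, cis to the dipole on the far carbon of the vinyl group, to the nitrile carbon of a C-vinyl nitrile ylide, giving a 2-azatriene.

The single change between the two structures is the group on C2: a propyl group in the propyl member, a 2-chlorophenyl group in the 2-chlorophenyl member. On the left-hand side of each reaction stands the nitrile ylide. Its nitrile carbon C2 is joined to the positively charged nitrogen N7, and N7 links it to C4, which bears the negative charge and one hydrogen. C4 is bonded to the ring atom C8, and C8 is doubly bonded to the ring atom C6. C6 carries the methyl carbon C5, and H5 is one of the three hydrogens on C5. On the right-hand side stands the product, which carries no formal charges. The bond H5-C2 forms, and C2 now bears a hydrogen. The bond H5-C5 breaks, and C5 becomes a methylene end. C5-C6 rises to a double bond. C8-C4 rises to a double bond. C6-C8 drops to a single bond. The carbon-nitrogen triple bond of the left-hand side appears as a double bond on the right-hand side. In both members the changed group is bonded directly to C2, an atom whose bonds change: on the left-hand side it stands on the nitrile carbon, on the right-hand side on the carbon that holds the former H5. The chlorine of the 2-chlorophenyl group stands on the benzene ring carbon adjacent to the one bonded to C2.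

A difference of 1.0 kcal/mol or less is too close to call; above that, the lower reaction energy is the more negative or less positive one; either member's reaction energy is a difference between the reactant and the product, each at its lowest located minimum: right-hand side less left-hand side; structures are not part of the comparison: reactants and products are the gas-phase ones in both media; the level B3LYP-D3(BJ)/def2-SVP and electronic energy are common to the four reaction energies.

The propyl member's reaction energy in the gas phase amounts to -20.0 kcal/mol, the 2-chlorophenyl member's to -22.3 kcal/mol; the difference comes to 2.3 kcal/mol, and the lower value belongs to the 2-chlorophenyl member.

Taken in a conductor-like polarizable continuum model of toluene, the reaction energy is -19.9 kcal/mol in the propyl member's case and -22.3 kcal/mol in the 2-chlorophenyl member's; the difference comes to 2.4 kcal/mol, and the lower value belongs to the 2-chlorophenyl member.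

The 2-chlorophenyl member's reaction energy less the propyl member's equals the energy of an exchange on paper, in which the 2-chlorophenyl member's reaction runs forwards and the propyl member's backwards.

The propyl member's reaction energy shifts by +0.1 kcal/mol between the gas phase and the conductor-like model of toluene; the 2-chlorophenyl member's shifts by 0.0 kcal/mol; the difference reads -2.3 kcal/mol in the gas phase and -2.4 kcal/mol in the conductor-like model of toluene and so changes by 0.1 kcal/mol.

For this class the count runs over 123 pairs, which draw on 113 reactions: the median shift of a reaction energy is 0.2 kcal/mol in size, the median change of a difference 0.2 kcal/mol; eight in ten differences change by 0.3 kcal/mol or less; of 88 pairs with a lower member in the gas phase, that member is still the lower in the conductor-like model of toluene in 82, the other one in none, and the call is too close in 6; the pairs counted for the class include this pair.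

On a further pair from this class, the difference in the gas phase is kept as the estimate in the conductor-like model of toluene, with 0.3 kcal/mol either way covering eight cases out of ten; of the 88 ranked pairs the ranking survives in 82; here the difference is no steadier than a single reaction energy, whose median shift is 0.2 kcal/mol against 0.2 kcal/mol; the 0.3 kcal/mol reflects how the differences scatter, not how accurate the continuum model is.

For this pair the rule is off by 0.1 kcal/mol, a miss within the 0.3 kcal/mol that covers eight pairs in ten; in the gas phase as in the conductor-like model of toluene, the lower reaction energy belongs to the 2-chlorophenyl member.

How often such an estimate holds was counted on some computed cases of the class; for further cases it may hold less often.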